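The groups around the reacting atoms can be read straight off the drawing: `COc1ccc(/[N:3]=[CH:8]/[O:2][C:5](C)=O)cc1>>COc1ccc([N:3]([CH:8]=[O:2])[C:5](C)=O)cc1`. The step drawn here, read from left to right, is a Mumm rearrangement.

On the left stands `COc1ccc(/[N:3]=[CH:8]/[O:2][C:5](C)=O)cc1`. Its nitrogen, N3, carries a para-methoxyphenyl ring and a double bond to C8. C8 is a carbon with one hydrogen on it, and its other bond runs to O2. O2 bridges C8 and C5, and C5 is the carbonyl carbon of an acetyl group. Read along the chain, the four atoms stand in the row N3, C8, O2, C5, with N3 and C5 at its two ends.

On the right stands `COc1ccc([N:3]([CH:8]=[O:2])[C:5](C)=O)cc1`, an imide. Here N3 is bonded to the ring, to a formyl group and to an acetyl group. The formyl group is made up of C8 and O2, with O2 now its carbonyl oxygen, and C5 is the carbonyl carbon of the acetyl group on nitrogen.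

One bond is new on the product side: N3-C5, which joins the two ends of the chain. One bond is gone: O2-C5, which leaves O2 bonded to C8 alone. In the same step, C8-N3 drops to a single bond and C8-O2 rises to a double bond. Neither side carries a formal charge.

The class is one in which one molecule becomes another; a single level serves throughout, B3LYP-D3(BJ)/def2-SVP in the gas phase, for geometries and harmonic frequencies too; a reaction energy here is the product side's energy less the reactant side's, taken between the reactant and the product, each at its lowest located minimum; 298.15 K, every species an ideal gas at 1 atm. The electronic reaction energy of this step, -18.3 kcal/mol, becomes -17.6 kcal/mol in free energy: the correction amounts to +0.7 kcal/mol. The number of molecules stays the same, so translation and nearly all rotation carry over: the entropy term alone comes to +0.3 kcal/mol; the remaining +0.4 kcal/mol of the correction comes from zero-point energy and thermal enthalpy. Class aside, over 14,077 computed steps in which one molecule becomes another, none larger than 26 non-hydrogen atoms, the corrections have their median at 0.0 kcal/mol; -1.7 kcal/mol to +2.8 kcal/mol holds four in five; a step of an unknown class can go by its electronic reaction energy alone, give or take 2.8 kcal/mol. Narrowed to this class (147 counted steps) the median correction is +1.7 kcal/mol and four in five fall between +1.0 kcal/mol and +2.3 kcal/mol; the step told here stands under that range. The reaction energy in free energy of a further step of this class is estimated by its electronic reaction energy plus 1.7 kcal/mol, the margin being 0.7 kcal/mol (how far that range reaches from its median); it is the correction's spread that the margin measures: how accurate the reaction energy is at this level is another matter. On this step the coarser rule adds nothing: -18.3 kcal/mol against -17.6 kcal/mol computed, 0.7 kcal/mol apart, inside the coarser rule's margin of 2.8 kcal/mol. The class's rule, worked likewise: -18.3 kcal/mol plus 1.7 kcal/mol gives -16.6 kcal/mol, 1.0 kcal/mol from the computed -17.6 kcal/mol, outside the class's margin of 0.7 kcal/mol; on this step the rule by the count of molecules is the closer of the two.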